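Both reactions start from the same molecule, `CC(C)=[S+][O-]`, and in both it meets a terminal alkyne with a methylene carbon on the inner alkyne carbon. With labels on the reacting atoms, one of the two reactions is drawn as `C[C:3](C)=[S+:6][O-:1].FC(F)(F)C[C:2]#[CH:8]>>C[C:3]1(C)[S:6][O:1][C:2](CC(F)(F)F)=[CH:8]1`. Two bonds form, C3-C8 and O1-C2, and the product holds a five-membered ring of C3, S6, O1, C2 and C8. All of this is common to the pair.

What differs is the group on the methylene carbon. The trifluoromethyl member starts from `[CH:8]#[C:2]CC(F)(F)F`, and the 2-pyridyl member from `[CH:8]#[C:2]Cc1ccccn1`. The group is attached to the methylene carbon, and the methylene carbon is attached to C2, one of the atoms that gains a bond. The group itself is bonded to neither C2 nor C8.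

How high is the barrier for each member? Energies need a common footing: unless something else is named, barriers are counted from the separated molecules and given in electronic energy, in the gas phase, at ωB97M-V/def2-TZVP//B3LYP-D3(BJ)/def2-SVP. For the two barriers, going from the trifluoromethyl member to the 2-pyridyl member raises the barrier in electronic energy above the separated molecules at ωB97M-V/def2-TZVP//B3LYP-D3(BJ)/def2-SVP in the gas phase by 1.3 kcal/mol, from 21.7 kcal/mol to 23.0 kcal/mol.

What does each transition state look like at the atom nearest the group? C2 is the atom to look at, and its forming bond goes to O1. In the optimised structures, O1-C2 at the transition state of the trifluoromethyl member, 2.20 Å, is shorter than that bond at the transition state of the 2-pyridyl member, 2.32 Å.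

And at the other end of the alkyne? C8 is the terminal carbon, and its forming bond goes to C3. Here the calculation has it that C3-C8 at the transition state of the trifluoromethyl member, 2.17 Å, is longer than that bond at the transition state of the 2-pyridyl member, 2.13 Å.

How far has each bond come? For this question, by bond order is meant the Wiberg bond order in the IAO basis, at B3LYP-D3(BJ)/def2-SVP. Across the pair, the two members are about the same in the share of its change in bond order that C3-C8 has made and the share of its change in bond order that O1-C2 has made, all at the transition state. Within the 2-pyridyl member, C3-C8 is further along than O1-C2 at the transition state of the 2-pyridyl member. As for the position along the path, the transition state is early in both members.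

Where does the step end? Both paths close the same kind of ring, and for their end points the reaction energy in electronic energy between the separate, relaxed molecules of the two sides at ωB97M-V/def2-TZVP//B3LYP-D3(BJ)/def2-SVP in the gas phase for the trifluoromethyl member, -49.5 kcal/mol, and that for the 2-pyridyl member, -49.1 kcal/mol, are about the same.

What do the energies at the level of the geometries show? In the calculation, the barrier in electronic energy above the separated molecules at B3LYP-D3(BJ)/def2-SVP in the gas phase for the trifluoromethyl member, 12.3 kcal/mol, and that for the 2-pyridyl member, 11.8 kcal/mol, are about the same.

Does the barrier go along with the O1-C2 distance at the transition state?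

In this pair the lower barrier in electronic energy above the separated molecules at ωB97M-V/def2-TZVP//B3LYP-D3(BJ)/def2-SVP in the gas phase goes with the shorter O1-C2 distance at the transition state.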